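Two bonds are at stake in `C1CCC(C2([S@@H+:5][SiH2-:8])CC2)C1>>C1CCC(C2([S:5][SiH3:8])CC2)C1`: Si8-H5 forms and S5-H5 breaks. As drawn, from left to right, this step is a shift of a hydrogen from sulfur to silicon in the Lewis adduct of a silylene with a single thiol molecule, the second half of the insertion into the S-H bond, computed in the gas phase. What can be claimed before any calculation? Only what the drawing settles. S5 is bonded to H5, to Si8 and to a carbon of the cyclopropane ring, and that carbon also bears the cyclopentyl group. As drawn, S5 carries a formal plus charge and Si8 a formal minus charge; in the product both are neutral. H5 moves between two atoms that are joined on both sides of the arrow. The drawing leaves several things open: where H5 stands at the saddle point, how far each bond has got there, what becomes of the charges, and what the passage costs.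

Start with the position of the hydrogen. The optimised structure begins with S5-H5 measuring 1.35 Å at the reactant end of the path. The saddle point, a structure with a single imaginary frequency of 851i cm-1, shows 1.65 Å for Si8-H5 and 1.62 Å for S5-H5 at the transition state. The product has Si8-H5 measuring 1.49 Å at the product end of the path.

Lengths alone leave the extent of bonding unsettled, so bond orders have to be consulted. Charges are IAO charges and bond orders are Wiberg bond orders in the IAO basis, at B3LYP-D3(BJ)/def2-SVP. On that scale the saddle point has a bond order of 0.54 for Si8-H5 at the transition state, a bond order of 0.44 for S5-H5 and a bond order of 0.77 for Si8-S5. How much of each change is done at that point? Si8-H5 stands at 58% of its change in bond order, and S5-H5 stands at 57% of its change in bond order. At the transition state, Si8-H5 and S5-H5 are about equally far along. Where does that leave the saddle point between the two ends? The transition state is central, and the path has a single stage.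

Which atoms give up electron density as H5 crosses? The same three atoms must be compared at both points. The path starts with Si8 with a charge of -0.07 e at the reactant end of the path, S5 with a charge of 0.21 e and H5 with a charge of 0.10 e. The saddle point carries Si8 with a charge of 0.17 e at the transition state, S5 with a charge of -0.03 e and H5 with a charge of 0.05 e.

Only now does the cost come up, and its terms need stating. Unless something else is named, an energy here is an electronic energy at ωB97X-D/def2-TZVP on geometries from B3LYP-D3(BJ)/def2-SVP in the gas phase and a barrier is counted from the minimum at the reactant end of the path. How high is the climb? The calculation gives a barrier of 18.3 kcal/mol in electronic energy above the minimum at the reactant end of the path at ωB97X-D/def2-TZVP//B3LYP-D3(BJ)/def2-SVP in the gas phase. And where does the step end? It ends with a reaction energy of -47.4 kcal/mol in electronic energy between the minima at the two ends of the path at ωB97X-D/def2-TZVP//B3LYP-D3(BJ)/def2-SVP in the gas phase.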